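Notes to self, reading the groups off `CC[N-:6]/[N+:4](C)=[N:7]/C.C1[CH:3]=[CH:8]1>>CC[N:6]1[N:4](C)[N:7](C)[C@@H:3]2C[C@H:8]12`: N6 carries an ethyl group and the formal negative charge, the middle nitrogen N4 carries a methyl group and the formal positive charge, and N7 carries a methyl group. As drawn, from left to right, this step is a 1,3-dipolar cycloaddition of an azimine to an alkene. The azimine is a chain of three nitrogens, with N6 joined to N4 by a single bond and N4 joined to N7 by a double bond. The alkene is cyclopropene, a three-membered ring with its double bond between C3 and C8; each of these two carbons bears one hydrogen, and a methylene group bridges them. Two bonds form, N7-C3 and N6-C8. N7-N4 drops to a single bond, and C3-C8 drops to a single bond. New in the product is a ring through N6, N4, N7, C3 and C8, fused to the three-membered ring at C3-C8. All three nitrogens are now neutral with three bonds each, and C3 and C8 each bear one nitrogen.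
Both barriers count from the separated molecules, at B3LYP-D3(BJ)/def2-SVP in the gas phase, with geometries and harmonic frequencies of that level; in this class two molecules meet at the saddle point. At absolute zero the vibrations still hold energy, the zero-point energy; its change up to the saddle point corrects the electronic barrier. This step's barrier is 7.6 kcal/mol in electronic energy and 9.2 kcal/mol with zero-point energy: a correction of +1.6 kcal/mol. Four in five of 198 counted steps of the class show a correction from +1.2 kcal/mol to +2.0 kcal/mol, median +1.6 kcal/mol; this step's correction lies inside that range. Adding 1.6 kcal/mol to the electronic barrier of each of these steps gave the one with zero-point energy to within 0.4 kcal/mol in at least four cases in five: the margin to keep. On this step the rule predicts 9.2 kcal/mol, the calculation finds 9.2 kcal/mol, 0.0 kcal/mol away, inside the margin.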